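What could the forecaster see, and what could it not? It had the two structures, the bonds that change, the level and the medium; it had no energy and no length.

The reaction as drawn is `C1COC([CH2:6][OH:9])O1.CC/[CH:1]=[N:2]/C>>C1COC([CH:6]=[O:9])O1.CC[CH2:1][NH:2]C`. The step drawn here, read from left to right, is an uncatalysed transfer of two hydrogens from an alcohol to an imine. Partner A is `[OH:9][CH2:6]C1OCCO1`, which bears H9, H6, C6 and O9, and partner B is `CC/[CH:1]=[N:2]/C`, which bears C1 and N2.

What do the drawings alone settle? Partner A has a five-membered ring with two oxygens in it, and the ring carbon between those oxygens carries the side chain. In that side chain C6 carries O9 and H6, and O9 carries H9. Partner B has C1 doubly bonded to N2, with an ethyl group on C1 and a methyl group on N2. H6-C1 and H9-N2 form, while H6-C6 and O9-H9 break. C6-O9 rises to a double bond and C1-N2 drops to a single bond. So two hydrogens leave partner A and end on partner B. The drawings leave open the price of this step and the shape of its saddle point.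

The forecaster reasoned that the step would be costly because two bonds would break at once and the hydride would have to pass between carbons with no metal to stabilize it. The forecaster expected a central transition state. It reasoned that the proton transfer to the basic nitrogen would run somewhat ahead of the hydride transfer. The forecaster expected H6-C6 to be stretched more than O9-H9.

Each of those claims needs a number, and the energies come first. Unless something else is named, an energy here is an electronic energy at ωB97M-V/def2-TZVP on geometries from B3LYP-D3(BJ)/def2-SVP in the gas phase and a barrier is counted from the separated molecules. Between the two sides lies a 3.6 kcal/mol reaction energy between the separate, relaxed molecules of the two sides, in electronic energy at ωB97M-V/def2-TZVP//B3LYP-D3(BJ)/def2-SVP in the gas phase. The ends of the step are one thing, the saddle point another. What does it cost to bend each partner into its saddle-point shape, and what comes back in return? The electronic distortion energy of partner B at B3LYP-D3(BJ)/def2-SVP in the gas phase, 11.7 kcal/mol, is smaller than that of partner A, 76.6 kcal/mol. The 76.6 kcal/mol of electronic energy to distort partner A, the 11.7 kcal/mol of electronic energy to distort partner B and the electronic interaction energy of -70.2 kcal/mol between them add up to the barrier of 18.1 kcal/mol in electronic energy above the separated molecules at B3LYP-D3(BJ)/def2-SVP in the gas phase. Over the same saddle point the calculation also finds a barrier of 28.7 kcal/mol above the separated molecules, in electronic energy at ωB97M-V/def2-TZVP//B3LYP-D3(BJ)/def2-SVP in the gas phase. The blind forecast of 38.0 kcal/mol for the barrier in electronic energy above the separated molecules at ωB97M-V/def2-TZVP//B3LYP-D3(BJ)/def2-SVP in the gas phase turned out 9.3 kcal/mol too high.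

What do the two breaking bonds look like at that saddle point? H6-C6 starts from an H6-C6 distance of 1.11 Å at the reactant end of the path and stands at an H6-C6 distance of 1.26 Å at the transition state. The forecast of 1.36 Å for H6-C6 turned out 0.10 Å too long, which counts as a hit. For O9-H9 the path opens with an O9-H9 distance of 0.99 Å at the reactant end of the path and arrives at an O9-H9 distance of 1.46 Å at the transition state. The forecast of 1.16 Å for O9-H9 turned out 0.30 Å too short. The guess that H6-C6 would be stretched more than O9-H9 did not hold.

The forming bonds need the same check. The optimised structure has an H6-C1 distance of 1.54 Å and an H9-N2 distance of 1.11 Å. The same two bonds end with an H6-C1 distance of 1.12 Å at the product end of the path and an H9-N2 distance of 1.02 Å.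

Lengths of different bonds are hard to set side by side, so what measure serves all of them? Charges are IAO charges and bond orders are Wiberg bond orders in the IAO basis, at B3LYP-D3(BJ)/def2-SVP. Among the forming bonds, the bond order of H6-C1 at the transition state, 0.31, is smaller than that of H9-N2, 0.66. Among the breaking bonds, the bond order of O9-H9 at the transition state, 0.23, is smaller than that of H6-C6, 0.60. The two bonds between heavy atoms show a C6-O9 bond order of 1.32 at the transition state and a C1-N2 bond order of 1.42.

How much of each journey do such values represent? H9-N2 stands at 69% of its change in bond order, and H6-C1 stands at 33% of its change in bond order. On the breaking side, O9-H9 stands at 71% of its change in bond order, and H6-C6 stands at 36% of its change in bond order. As for the sequence, along the path H9-N2 changes before H6-C1, and along the path H6-C6 lags behind O9-H9. The path runs in one stage. The four forming and breaking bonds have made 52% of their change in bond order on average at the transition state. The blind forecast that the transition state would be central holds: the saddle point is central.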